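Let us begin with what the forecaster could see, and what it could not. It had the structures, the bonds that change, the level and the medium. It had no number from the calculation. Here is the step it was handed, and I want you to read it slowly: `COc1cccc([C:9]2=[CH:3][CH2:7][C:8](=[O:1])[C@H:2]2C)c1>>COc1cccc(/[C:9]([CH:3]=[CH2:7])=[CH:2]\C)c1.[C-:8]#[O+:1]`.

As drawn, from left to right, this step is a cheletropic loss of carbon monoxide from a cyclic ketone to a diene.

What do you find on the left? The ring of the reactant has five atoms. C8 carries O1 as a carbonyl group, and its neighbours are the methylene C7 and the methine C2. C2 bears a methyl group. C9 bears an aryl ring with a methoxy group, and C9 is joined to C3 by the ring's double bond.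

And on the right? You see a diene with C7, C3, C9 and C2 in a row, the aryl ring still on C9 and the methyl group still on C2. Beside it stands carbon monoxide. Which bonds have to go? C7-C8 and C2-C8 both break, and C8 leaves with O1. C7-C3 rises to a double bond, C9-C2 rises to a double bond, and C3-C9 drops to a single bond.

What would you do with only that in hand? The forecaster reasoned that the methyl group on C2 would make C2-C8 the weaker bond. It expected C2-C8 to be the longer of the two at the transition state. It expected a shorter C7-C8 at the unsubstituted methylene.

Then to the energy. The forecaster thought that the aryl ring on C9 would lend the transition state some extra delocalization. It reasoned that this would take something off the barrier. It argued that the step would trade two strong carbon-carbon bonds for one new pi bond and the triple bond of carbon monoxide. It judged that the release of a small molecule would repay that cost only in part. The forecaster pictured a central transition state. It guessed one value for the barrier and one length for each of the two bonds.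

Now to the calculation. How far do the two bonds stretch? You begin with C7-C8 at 1.53 Å at the reactant end of the path and C2-C8 at 1.54 Å. Take C7-C8: the optimised structure has C7-C8 at 2.13 Å at the transition state. The forecast of 2.05 Å for C7-C8 was 0.08 Å too short, which counts as a hit. For the other bond, the calculation has C2-C8 at 2.10 Å; the forecast of 2.25 Å for C2-C8 was 0.15 Å too long, which counts as a hit.

This structure carries a single imaginary frequency of 489i cm-1. How do the two bonds share that motion? C7-C8 makes up 55% of the stretching of the two breaking bonds in the imaginary mode, and C2-C8 makes up 45% of the stretching of the two breaking bonds in the imaginary mode.

So how far have the bonds come? The bond orders are of Wiberg's kind, in the IAO basis and the charges are IAO charges, at B3LYP-D3(BJ)/def2-SVP. The bond order of C7-C8 at the transition state, 0.40, and that of C2-C8, 0.41, are about the same. C7-C8 has covered 59% of the way to its product bond order at the transition state, and C2-C8 has covered 57% of the way to its product bond order. On average the two breaking bonds stand at 58% of their change in bond order. The blind forecast that the transition state would be central holds: the transition state is central.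

Does either bond run in front? At the transition state, C7-C8 and C2-C8 are about equally far along, and along the path C7-C8 and C2-C8 change together. Along the path the bonds change in one stage.

What about the rest of the ring? Here you find a C7-C3 bond order of 1.43 at the transition state, a C9-C2 bond order of 1.34 and a C3-C9 bond order of 1.38. The departing carbonyl group has a C8-O1 bond order of 2.24. Now look at the charge on the carbon that departs: the path shows C8 with a charge of 0.39 e at the reactant end of the path and then C8 with a charge of 0.20 e at the transition state.

That leaves the energies, so you need to know what they mean. Energies are given in free energy (low modes after Grimme, 1 M) at ωB97M-V/def2-TZVP//B3LYP-D3(BJ)/def2-SVP in the gas phase, unless something else is named, and a barrier is counted from the reactant at its lowest located minimum. For the two sides of the reaction, the calculation arrives at a reaction energy of 11.4 kcal/mol in free energy (low modes after Grimme, 1 M) between the separate, relaxed molecules of the two sides at ωB97M-V/def2-TZVP//B3LYP-D3(BJ)/def2-SVP in the gas phase. And how high is the climb? It comes out as a barrier of 52.6 kcal/mol in free energy (low modes after Grimme, 1 M) above the reactant at its lowest located minimum at ωB97M-V/def2-TZVP//B3LYP-D3(BJ)/def2-SVP in the gas phase. The blind forecast of 42.0 kcal/mol for the barrier in free energy (low modes after Grimme, 1 M) above the reactant at its lowest located minimum at ωB97M-V/def2-TZVP//B3LYP-D3(BJ)/def2-SVP in the gas phase was 10.6 kcal/mol too low.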